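Which bonds have to be made and which broken in `CO[C@@H]1[C@@H](C#N)[C@H:7]2[C:3](=O)[O:4][C@@H:9]1[CH:5]=[CH:1]2>>O=[C:3]=[O:4].CO[C@@H]1[C@@H](C#N)[CH:7]=[CH:1][CH:5]=[CH:9]1`?

The step drawn here, read from left to right, is a retro-Diels-Alder loss of carbon dioxide from the bicyclic adduct of a 2-pyrone and an alkene.

C7-C3 and C9-O4 break. No pair of atoms is joined on the product side that stands apart on the reactant side.

What does the reactant look like around those two bonds? It is a bicycle with two bridgeheads, C7 and C9, each carrying one hydrogen, and three bridges of two atoms each. One bridge is a lactone unit: C3 is its carbonyl carbon and is bonded to C7, while its ring oxygen O4 is bonded to C9. The second bridge is the double bond C1-C5. The third consists of two saturated carbons, the one beside C7 bearing the cyano group and the one beside C9 bearing the methoxy group.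

What becomes of the lactone unit? Its atoms C3 and O4 leave as carbon dioxide, and O4-C3 rises to a double bond.

What becomes of the carbons left behind? C7-C1 rises to a double bond, C5-C9 rises to a double bond, and C1-C5 drops to a single bond. The second product is a six-membered carbocycle, a cyclohexadiene. C7 and C9 are stereocentres on the reactant side and alkene carbons on the product side.

The level is B3LYP-D3(BJ)/def2-SVP in the gas phase, for geometries and harmonic frequencies too; a reaction energy here is the product side's energy less the reactant side's, taken between the separate, relaxed molecules of the two sides; in this class one molecule becomes two; free energies are for ideal gases at 298.15 K, each species at 1 atm.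

This step's reaction energy: -3.3 kcal/mol in electronic energy, -18.9 kcal/mol in free energy; the correction is -15.6 kcal/mol.

-13.3 kcal/mol is the entropy term by itself: splitting one molecule into two trades vibration for translation and rotation; beside the entropy term stands -2.3 kcal/mol of zero-point energy and thermal enthalpy.

Over 8,144 computed steps of every class in which one molecule becomes two (up to 24 non-hydrogen atoms), the corrections centre on a median of -15.1 kcal/mol, with four in five between -17.1 kcal/mol and -13.3 kcal/mol; a step of an unknown class can go by this: take 15.1 kcal/mol off its electronic reaction energy, give or take 2.0 kcal/mol. That margin comes from the steps counted, most of which lose a small molecule, and does not hold for every class: many steps that split a molecule take off about 18 kcal/mol.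

Set apart as this class, 384 counted steps show a median correction of -15.2 kcal/mol, with -15.6 kcal/mol to -14.8 kcal/mol for four in five; this step's own correction lies at the lower end of that range.

The reaction energy in free energy of a further step of this class is estimated by its electronic reaction energy less 15.2 kcal/mol, the margin being 0.4 kcal/mol, that range's farthest reach from its median; both margins are on the correction between the two kinds of energy, neither on the level's own error.

For this step the coarser estimate is -18.4 kcal/mol, the computed value -18.9 kcal/mol: 0.5 kcal/mol away, inside the coarser rule's margin of 2.0 kcal/mol.

Worked with the class's median, -3.3 kcal/mol less 15.2 kcal/mol comes to -18.5 kcal/mol, 0.4 kcal/mol from the computed -18.9 kcal/mol, inside the class's margin of 0.4 kcal/mol; the nearer estimate is the class's.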